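Which bonds have to be made and broken in `C[C:5](=O)[C@:6]1(C)[CH:3]=[CH:1][C:2](C)=[CH:9]1>>C[C:5](=O)[C@@H:9]1[C:6](C)=[CH:3][CH:1]=[C:2]1C`, and what does the barrier of this step come to?

The bond to be made is C5-C9, and the bond to be broken is C5-C6. As drawn, from left to right, this step is a [1,5]-sigmatropic shift of an acyl group around a cyclopentadiene ring.

Start with the reactant, `C[C:5](=O)[C@:6]1(C)[CH:3]=[CH:1][C:2](C)=[CH:9]1`. Its ring has five carbons, which run C6, C3, C1, C2 and C9 around the ring and back to C6. C6 is the one saturated ring atom. It holds a methyl group and an acetyl group, whose carbonyl carbon is C5, and it is the stereocentre as drawn. The two ring double bonds lie between C3 and C1 and between C2 and C9. C2 bears a second methyl group, while C3, C1 and C9 each bear one hydrogen. C6 and C9 are direct neighbours in the ring, so C5 exchanges one ring partner for the adjacent one. C5 keeps its oxygen and its methyl group on both sides of the arrow.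

The ring bonds change in the same step. C6-C3 rises to a double bond, and C2-C1 rises to a double bond. C9-C2 drops to a single bond, and C1-C3 drops to a single bond.

The product, `C[C:5](=O)[CH:9]1[C:6](C)=[CH:3][CH:1]=[C:2]1C`, has its saturated ring atom at C9, which now holds the acetyl group beside its hydrogen and is not a stereocentre, as its two ring branches are identical. C6 now bears a methyl group as its one substituent, and the new diene runs through C6, C3, C1 and C2.

B3LYP-D3(BJ)/def2-SVP, gas phase, for energies, geometries and harmonic frequencies alike; in this class one molecule passes through the saddle point, and both barriers count from the reactant at its lowest located minimum. The energy that vibrations keep at absolute zero, the zero-point energy, differs between starting point and saddle point: that difference is added. 26.7 kcal/mol in electronic energy, 25.4 kcal/mol with zero-point energy: a correction of -1.3 kcal/mol. Four in five of 145 counted reactions of the class show a correction from -1.5 kcal/mol to -0.8 kcal/mol, median -1.0 kcal/mol. Among these reactions a correction of -1.0 kcal/mol brought the electronic barrier to the one with zero-point energy, within a margin of 0.5 kcal/mol, in at least four cases in five. Here: 26.7 kcal/mol less 1.0 kcal/mol leaves 25.7 kcal/mol, against 25.4 kcal/mol computed: 0.3 kcal/mol apart, inside the margin.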